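Which groups sit on the reacting atoms of `C[N+:6](C)([CH2:2][C:5](OC(F)(F)F)=[CH2:4])[O-:3]>>C[N:6](C)[O:3][CH2:4][C:5](OC(F)(F)F)=[CH2:2]`? N6 carries a formal positive charge and bears two methyl groups, the oxygen O3 and the methylene carbon C2. O3 carries a formal negative charge and is bonded to N6 alone. C2 links N6 to C5, and C5 bears a trifluoromethoxy group and a double bond to the terminal methylene carbon C4.

The step drawn here, read from left to right, is a [2,3]-Meisenheimer rearrangement of an allylic amine oxide.

Which atoms are involved in the change? The reacting atoms form a chain that runs from O3 through N6, C2 and C5 to C4, and its two ends, O3 and C4, are the atoms that become bonded.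

Which bonds change? C4-O3 forms, and C2-N6 breaks. C4-C5 drops to a single bond, and C5-C2 rises to a double bond.

What is new in the product? In `[CH2:2]=[C:5]([CH2:4][O:3][N:6](C)C)OC(F)(F)F` both formal charges are gone. O3 now stands between N6 and C4, and C2 is now the terminal methylene carbon of the double bond at C5.

The two barriers are taken from the reactant at its lowest located minimum; one level serves throughout, B3LYP-D3(BJ)/def2-SVP in the gas phase, for geometries and harmonic frequencies too; in this class one molecule passes through the saddle point.

Vibrations keep half a quantum each even at absolute zero: the zero-point energy; its change on the way to the saddle point goes into the barrier.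

For this step the calculation gives 10.9 kcal/mol in electronic energy and 9.1 kcal/mol with zero-point energy: its correction is -1.8 kcal/mol.

91 of this class's steps give a median correction of -1.5 kcal/mol; their middle four fifths span -1.9 kcal/mol to -0.9 kcal/mol; the step told here lies inside that range.

A margin of 0.6 kcal/mol around the electronic barrier less 1.5 kcal/mol took in at least four in five of these steps: keep it for a further step.

Tried on this step: 10.9 kcal/mol with 1.5 kcal/mol taken off comes to 9.4 kcal/mol; the calculation gives 9.1 kcal/mol: 0.3 kcal/mol off, inside the margin. On the same geometries the more reliable ωB97M-V/def2-TZVP gives this step an electronic barrier of 20.9 kcal/mol.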